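A: The forecaster had the drawn structures, the bonds that change, the level, the medium and the question. It saw no number of the calculation. The step as drawn is `[nH]1c(n(cc(-c2cc[c:1]([CH:6]=[CH2:5])s2)c1=O)[C@H]1C[C@H](O)[C@H](O1)CO)=O.[CH2:2][N:9](C)C>>c1cc(s[c:1]1[CH:6][CH2:5][CH2:2][N:9](C)C)-c1c(=O)[nH]c(=O)n([C@@H]2O[C@@H]([C@@H](O)C2)CO)c1`.

B: What can anyone read off that drawing?

A: The change drawn is an addition of a carbon radical to the unsubstituted end of a vinyl arene. The substrate has a thiophene ring, and its ring carbon C1 carries the vinyl group, made up of C6 and C5. The dimethylaminomethyl radical has its unpaired electron on C2, next to N9. C5-C2 forms, C5-C6 drops to a single bond, and the product has its unpaired electron on C6.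

B: What did the forecaster make of the barrier?

A: The forecaster reasoned that the nitrogen lone pair should stabilise the attacking radical and raise the barrier slightly. It pictured that radical as nucleophilic and electron rich. It reasoned that the uracil ring on the conjugated system should give a favourable polar contribution. It thought that a low-lying pi-star orbital of the extended system would help as well. The forecaster judged that these effects should largely offset each other. It expected that contact between the partners would be partly lost at the transition state, and that this loss would add to the barrier.

B: And the forming bond?

A: The forecaster reasoned that a sigma bond replacing a pi bond should make the step clearly exothermic. It expected the conjugation of the new radical to add to that. It expected an early transition state with a long forming bond. The forecaster thought the stabilised amino radical should shift that geometry slightly later than a very reactive radical would.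

B: What lies behind the calculated numbers?

A: The energies and structures rest on OrbMol v2, which is a neural network potential. Barriers start from the partners' complex, in gas-phase electronic energy.

B: How high is the barrier?

A: The calculation arrives at a barrier that comes to 4.4 kcal/mol. The blind forecast of 8.0 kcal/mol for the barrier ended up 3.6 kcal/mol too high. The barrier is counted from one conformer and arrangement of the partners, and a lower one is not ruled out.

B: And the energy balance of the step?

A: This step carries a -28.6 kcal/mol reaction energy between the two end minima.

B: What do the bonds beside the reacting carbons show?

A: The optimised structures give C5-C6 measuring 1.33 Å at the start of the path, C6-C1 measuring 1.46 Å at the path's start and N9-C2 measuring 1.38 Å at the path's reactant end. Next come C5-C6 measuring 1.36 Å at the transition state, C6-C1 measuring 1.44 Å in the transition state and N9-C2 measuring 1.38 Å in the transition structure. Then come C5-C6 measuring 1.49 Å at the path's end, C6-C1 measuring 1.36 Å at the end of the path and N9-C2 measuring 1.45 Å at the product end.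

B: And the new bond itself?

A: The computed geometries have C5-C2 measuring 1.55 Å at the end of the path and C5-C2 measuring 2.36 Å at the saddle point. The guess of 2.30 Å for C5-C2 came out 0.06 Å too short. The potential was built to copy ωB97M-V/def2-TZVPD.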